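A: The forecaster saw the two drawn structures, `C[C:5](=O)[CH2:7][C:6](C)=[C:1]=O` and `C[C:5](=O)[C:6]1(C)[C:1](=O)[CH2:7]1`, and the list of bonds that change. It saw no energy, no distance and no bond order.

B: Then read the drawing to me as anyone can.

A: In the open chain the methylene carbon C7 carries the acetyl carbon C5 and is also joined to C6. C6 bears a methyl group and is double-bonded to the ketene carbon C1. In the product the acetyl group stands on C6, and C6, C1 and C7 make up a three-membered ring.

B: So C7-C1 forms, C5-C6 forms and C7-C5 breaks.

A: Yes. An acetyl group moves from one carbon to its neighbour while a ring closes.

B: What did the forecaster make of the energetics?

A: The forecaster reasoned that the open ketene is a relaxed molecule and that the small ring ketone should be costly to build. It expected the product to lie above the reactant. The forecaster concluded that the transition state should therefore look like the product, that is, late.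

B: And the height of the climb?

A: The forecaster thought that the migrating carbonyl carbon could bridge C7 and C6, which should help the shift. It also reasoned that C1 would take up the carbanion character expected on C7 as C5 leaves. The forecaster judged that cutting a carbon-carbon single bond while closing a three-membered ring should still cost a lot, so a high barrier was expected.

B: Distances?

A: The forecaster inferred from a late saddle point that the forming C7-C1 contact should already be rather close. It pictured C7-C5 as stretched beyond a normal single bond but expected it to persist in part.

B: Now the geometry from the calculation. What shape do the reacting atoms take?

A: At the transition state they form a ring of four atoms: C7, C1, C6 and C5. The optimised saddle point has C7-C1 measuring 1.66 Å at the transition state, against C7-C1 measuring 1.46 Å at the product end of the path.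

B: And the verdict on that distance?

A: The blind forecast of 2.05 Å for C7-C1 at the transition state is 0.39 Å longer than the calculated value.

B: The bond that has to go?

A: It starts with C7-C5 measuring 1.53 Å at the reactant end of the path, and the saddle point shows C7-C5 measuring 1.65 Å at the transition state. For this bond, the forecast of 1.95 Å for C7-C5 is 0.30 Å longer than the calculated value.

B: And the third bond, the one that takes up the acetyl group?

A: There the structure has C5-C6 measuring 1.71 Å.

B: How far has each bond come? Say what you count in.

A: A convention to begin with: by bond order is meant the Wiberg bond order in the IAO basis, by charge the IAO charge. On that scale C7-C1 stands at 65% of its change in bond order at the transition state, and C5-C6 stands at 62% of its change in bond order.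

B: The breaking bond?

A: C7-C5 stands at 29% of its change in bond order. Across the set, on average the three forming and breaking bonds stand at 52% of their change in bond order.

B: Where does that place the saddle point?

A: The blind forecast that the transition state would be late does not hold: the transition state is central.

B: Now the energy. From where do you count?

A: Barriers are counted from the minimum at the reactant end of the path; unless something else is named they are given in electronic energy, in the gas phase, at B3LYP-D3(BJ)/def2-SVP. The two ends of the path are separated by a reaction energy in electronic energy between the minima at the two ends of the path at B3LYP-D3(BJ)/def2-SVP in the gas phase that comes to 15.5 kcal/mol.

B: How high is the climb?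

A: The calculation finds a 69.7 kcal/mol barrier in electronic energy above the minimum at the reactant end of the path at B3LYP-D3(BJ)/def2-SVP in the gas phase. Set against this number, the blind forecast of 38.0 kcal/mol for the barrier in electronic energy above the minimum at the reactant end of the path at B3LYP-D3(BJ)/def2-SVP in the gas phase lies 31.7 kcal/mol under the calculated value.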